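Let us start with what is on the board. In `Fc1cc(F)cc([C:8]#[N+:9][S-:3])c1` the phenyl ring with its two fluorine atoms stands on C8, C8 is triple-bonded to N9, and N9 carries a formal positive charge. S3 is bonded to N9 and carries a formal negative charge. The partner is `CC(C)(C)[C:4]#[CH:1]`: C4 bears the tert-butyl group, C1 bears one hydrogen, and a triple bond joins these two carbons.

Now we look for the reacting ends. The first molecule offers C8 and S3, and the second offers C4 and C1. Two ends can meet two carbons in two ways, and that is our fork. Written out, the substituted carbon at carbon path is `Fc1cc(F)cc([C:8]#[N+:9][S-:3])c1.CC(C)(C)[C:4]#[CH:1]>>CC(C)(C)[c:4]1[c:8](-c2cc(F)cc(F)c2)[n:9][s:3][cH:1]1`. Here C8-C4 forms and S3-C1 forms. The carbon with the tert-butyl group ends up bonded to the carbon with the phenyl ring, and sulfur ends up on the carbon with the hydrogen. The substituted carbon at sulfur path is `Fc1cc(F)cc([C:8]#[N+:9][S-:3])c1.CC(C)(C)[C:4]#[CH:1]>>CC(C)(C)[c:4]1[s:3][n:9][c:8](-c2cc(F)cc(F)c2)[cH:1]1`. Here C8-C1 forms and S3-C4 forms, and sulfur ends up on the carbon with the tert-butyl group. Each product, as drawn, holds a five-membered ring with sulfur and nitrogen bonded to each other. The same atoms go into that ring on both paths, in a different order around it.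

That leaves us several open questions. What do the new bonds look like at each transition state? How high does each barrier stand? Which path comes out favoured? And how do the two products compare?

We take the substituted carbon at carbon path and put a ruler on its two new contacts. The optimised saddle point has 2.46 Å for C8-C4 and 2.58 Å for S3-C1 at the transition state of the substituted carbon at carbon path. Distances alone leave us wanting a measure of progress, and the bond orders are of Wiberg's kind, in the IAO basis, at B3LYP-D3(BJ)/def2-SVP. With that measure in hand, S3-C1 and C8-C4 are about equally far along at the transition state of the substituted carbon at carbon path.

Now we turn to the other pairing, where C8 meets C1 and S3 meets C4. Its saddle point has 2.25 Å for C8-C1 and 2.95 Å for S3-C4 at the transition state of the substituted carbon at sulfur path.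

Where do these two saddle points lie between the starting molecules and the products? The transition state is early in both paths.

We can now come to the heights of the two barriers. Barriers are counted from the separated molecules; unless something else is named they are given in electronic energy, in the gas phase, at ωB97M-V/def2-TZVP//B3LYP-D3(BJ)/def2-SVP. Putting the two paths on that common footing, from the substituted carbon at sulfur path to the substituted carbon at carbon path the barrier in electronic energy above the separated molecules at ωB97M-V/def2-TZVP//B3LYP-D3(BJ)/def2-SVP in the gas phase goes up by 4.5 kcal/mol, from 10.6 kcal/mol to 15.1 kcal/mol. On these barriers, the substituted carbon at sulfur path is favoured over the substituted carbon at carbon path, of the paths computed.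

How do the two transition states compare in bond progress? The two paths are about the same in the mean share of their change in bond order that the two forming bonds have made and the synchronicity, all at the transition state. What differs is the pairing itself. The carbon with the tert-butyl group meets C8 on the substituted carbon at carbon path, and it meets S3 on the substituted carbon at sulfur path.

Next, what about the two products, with their different arrangements around the ring? In the calculation, the reaction energy in electronic energy between the separate, relaxed molecules of the two sides at ωB97M-V/def2-TZVP//B3LYP-D3(BJ)/def2-SVP in the gas phase on the substituted carbon at carbon path, -83.3 kcal/mol, is higher than that on the substituted carbon at sulfur path, -88.9 kcal/mol.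

We close on the two barriers once more, where the barrier in electronic energy above the separated molecules at B3LYP-D3(BJ)/def2-SVP in the gas phase on the substituted carbon at carbon path, 11.9 kcal/mol, is higher than that on the substituted carbon at sulfur path, 6.0 kcal/mol.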